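What is the barrier of the step `C/[CH:4]=[CH:8]/[CH:9]=[CH2:7].c1coc(C[CH:6]=[O:1])c1>>C[C@@H:4]1[CH:8]=[CH:9][CH2:7][C@@H:6](Cc2ccco2)[O:1]1`, and on what does that figure depend?

In the diene, C4 bears a methyl group and C7 is a bare methylene end, with C8 and C9 between them. The carbonyl carbon C6 bears a hydrogen and a methylene group joined to a furan ring, and O1 is its oxygen. As drawn, from left to right, this step is a hetero-Diels-Alder reaction of a diene with a heterodienophile.

Two bonds form, C7-C6 and C4-O1. C9-C8 rises to a double bond, C7-C9 drops to a single bond, C8-C4 drops to a single bond and C6-O1 drops to a single bond. The product ring holds six atoms, one of them O1. The reacting atoms form a ring of six atoms at the transition state, and the shape is exo.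

From the structures alone, one would expect the aldehyde to be a poor partner for the diene. The forecaster reasoned that no strongly withdrawing group would activate it. The forecaster argued that the strong and polarized carbonyl pi bond would make the aldehyde reluctant to react. For the whole reaction, the forecaster reasoned that two sigma bonds would replace two pi bonds. It thought the carbonyl pi bond costly to give up. It concluded that the reaction would run downhill.

Now the numbers: unless something else is named, an energy here is an electronic energy at ωB97M-V/def2-TZVP on geometries from B3LYP-D3(BJ)/def2-SVP in the gas phase and a barrier is counted from the separated molecules. The calculation assigns the step a barrier that comes to 22.3 kcal/mol in electronic energy above the separated molecules at ωB97M-V/def2-TZVP//B3LYP-D3(BJ)/def2-SVP in the gas phase. The blind forecast of 29.0 kcal/mol for the barrier in electronic energy above the separated molecules at ωB97M-V/def2-TZVP//B3LYP-D3(BJ)/def2-SVP in the gas phase was 6.7 kcal/mol too high.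

Zero-point energy comes next, and the step shows a barrier that comes to 24.4 kcal/mol in electronic energy with zero-point energy above the separated molecules at ωB97M-V/def2-TZVP//B3LYP-D3(BJ)/def2-SVP in the gas phase. Enthalpy brings a barrier that comes to 23.4 kcal/mol in enthalpy above the separated molecules at ωB97M-V/def2-TZVP//B3LYP-D3(BJ)/def2-SVP in the gas phase. The harmonic free energy yields a barrier that comes to 37.3 kcal/mol in free energy (harmonic, 1 atm) above the separated molecules at ωB97M-V/def2-TZVP//B3LYP-D3(BJ)/def2-SVP in the gas phase.

The treatment of low modes after Grimme places each vibration's entropy between that of a harmonic oscillator and that of a free rotor, closer to the rotor the softer the vibration, while zero-point energy and enthalpy stay harmonic. With it the step has a barrier that comes to 38.3 kcal/mol in free energy (low modes after Grimme, 1 atm) above the separated molecules at ωB97M-V/def2-TZVP//B3LYP-D3(BJ)/def2-SVP in the gas phase.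

The standard state is the remaining choice. The harmonic treatment on the molar scale gives a barrier that comes to 35.5 kcal/mol in free energy (harmonic, 1 M) above the separated molecules at ωB97M-V/def2-TZVP//B3LYP-D3(BJ)/def2-SVP in the gas phase. Grimme's treatment on that scale gives a barrier that comes to 36.4 kcal/mol in free energy (low modes after Grimme, 1 M) above the separated molecules at ωB97M-V/def2-TZVP//B3LYP-D3(BJ)/def2-SVP in the gas phase.

The count can also start from the complex of the two partners. That starting point yields a barrier that comes to 24.7 kcal/mol in electronic energy above the complex of the two partners at ωB97M-V/def2-TZVP//B3LYP-D3(BJ)/def2-SVP in the gas phase. Harmonic free energy from the same zero brings a barrier that comes to 30.0 kcal/mol in free energy (harmonic, 1 atm) above the complex of the two partners at ωB97M-V/def2-TZVP//B3LYP-D3(BJ)/def2-SVP in the gas phase. Grimme's treatment there brings a barrier that comes to 28.5 kcal/mol in free energy (low modes after Grimme, 1 atm) above the complex of the two partners at ωB97M-V/def2-TZVP//B3LYP-D3(BJ)/def2-SVP in the gas phase.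

How far apart do the two zeros lie? Counted from the complex of the two partners the barrier in electronic energy at B3LYP-D3(BJ)/def2-SVP in the gas phase is 3.2 kcal/mol higher than counted from the separated molecules. One caution: in a basis of this size each partner borrows the other's basis functions once the two are close, which lowers the complex and the transition state by a few kcal/mol against the separated molecules (basis-set superposition).

The step leads to `C[C@@H]1C=CC[C@@H](Cc2ccco2)O1`. The path ends with a reaction energy of -26.7 kcal/mol in electronic energy between the minima at the two ends of the path at ωB97M-V/def2-TZVP//B3LYP-D3(BJ)/def2-SVP in the gas phase. The geometry optimisation itself reports a reaction energy of -24.2 kcal/mol in electronic energy between the minima at the two ends of the path at B3LYP-D3(BJ)/def2-SVP in the gas phase. The relaxed molecules show a reaction energy of -29.6 kcal/mol in electronic energy between the separate, relaxed molecules of the two sides at ωB97M-V/def2-TZVP//B3LYP-D3(BJ)/def2-SVP in the gas phase. The blind forecast of -18.0 kcal/mol for the reaction energy in electronic energy between the separate, relaxed molecules of the two sides at ωB97M-V/def2-TZVP//B3LYP-D3(BJ)/def2-SVP in the gas phase was 11.6 kcal/mol too high.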